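Hydroxyl groups and a methyl group are what sit on and next to the reacting carbons in `C[C:1]1(O)CC(O)[CH:6]1[OH:4]>>C[CH:1](O)CC(O)[CH:6]=[O:4]`. What is called its class here: steps of two public data sets, computed anew, whose bonds form, break and change in order between the same elements and in the same pattern as this one's. The reactant, `C[C:1]1(O)CC(O)[CH:6]1[OH:4]`, is a cyclobutane that carries three hydroxyl groups and one methyl group. Its ring is made of four carbons: in order, C1, a methylene carbon, a carbon with a hydroxyl group and one hydrogen, and C6, which is bonded back to C1. C1 carries no hydrogen as drawn: its four bonds go to the methyl carbon, its own hydroxyl oxygen, the ring methylene and C6. C6 carries one hydrogen and the oxygen O4, and its other ring neighbour is the carbon with the third hydroxyl group. H4 is the hydrogen on O4. So C1 and C6 are neighbours in the ring, each with a hydroxyl oxygen of its own, and the hydrogen that moves starts on the oxygen at C6.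

In this one step the O4-H4 bond breaks, and the C1-C6 bond breaks, which opens the ring. The C1-H4 bond forms, and C6-O4 rises to a double bond. At the saddle point C1, C6, O4 and H4 form a ring of four atoms. The product, `C[CH:1](O)CC(O)[CH:6]=[O:4]`, is an open chain. C6 is now an aldehyde carbon with O4 as its carbonyl oxygen, and it keeps its own hydrogen. C1 is now a secondary alcohol carbon that bears the former H4, the methyl group and its hydroxyl group. Barriers from the minimum at the reactant end of the path, in electronic energy, in the gas phase, on geometries optimised at B3LYP-D3(BJ)/def2-SVP. The barrier of this step: 78.2 kcal/mol at M06-2X/def2-TZVP; 77.8 kcal/mol at ωB97M-V/def2-TZVP; the move, -0.4 kcal/mol. In its class, 194 steps computed alike, the same change comes to -0.3 kcal/mol in the median and to between -1.2 kcal/mol and 0.0 kcal/mol in eight of ten: this step lies inside that span. The class's median move, -0.3 kcal/mol, is small: what counts on a next step of this class computed alike is the allowance: the barrier at M06-2X/def2-TZVP with the median added came within 0.9 kcal/mol of the barrier at ωB97M-V/def2-TZVP in eight of ten or more of these steps. For this step the sum is 77.9 kcal/mol and the barrier at ωB97M-V/def2-TZVP 77.8 kcal/mol: 0.1 kcal/mol apart, within the allowance; without the median added the miss is 0.4 kcal/mol; this step is one of the 194 steps counted.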